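Note to self: the ring where the bonds change has six atoms, and the drawn reaction names them: `Br[c:5]1[cH:6][cH:2]o[cH:8]1.O=[N+]([O-])/[CH:1]=[CH:3]/C1CC1>>O=[N+]([O-])[C@H:1]1[C@H:8]2O[C@H:2]([CH:6]=[C:5]2Br)[C@@H:3]1C1CC1`. The step drawn here, read from left to right, is a Diels-Alder reaction. Going round that ring: C2, C6, C5, C8, C1, C3. C2, C6, C5 and C8 belong to the bromofuran, while C1 and C3 are the two alkene carbons of the other partner. Bromine stands on C5, the nitro group on C1, the cyclopropyl group on C3. Two bonds form: C2-C3 and C8-C1. The cyclopropyl carbon joins C2, and the nitro carbon joins C8, the neighbour of the bromine carbon. C6-C5 rises to a double bond. C2-C6 drops to a single bond, C5-C8 drops to a single bond, and C3-C1 drops to a single bond too. The oxygen stays bonded to C2 and C8 and ends up as a bridge between them. The transition state is exo, with nitro as the reference group.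

Now the open questions. How high is the barrier of this one saddle point? Counted from where? And what happens to the number on the same structures when the level of theory changes?

Convention for these notes: unless something else is named, an energy here is an electronic energy at ωB97M-V/def2-TZVP on geometries from B3LYP-D3(BJ)/def2-SVP in the gas phase and a barrier is counted from the separated molecules. The climb from the two free partners comes out as a barrier of 19.6 kcal/mol in electronic energy above the separated molecules at ωB97M-V/def2-TZVP//B3LYP-D3(BJ)/def2-SVP in the gas phase.

The minimum at the reactant end of the path is the complex of the two partners, a second place to start the count. Seen from that minimum, the saddle point carries a barrier of 26.1 kcal/mol in electronic energy above the complex of the two partners at ωB97M-V/def2-TZVP//B3LYP-D3(BJ)/def2-SVP in the gas phase. The two starting points also stand apart at the level of the geometries: counted from the complex of the two partners the barrier in electronic energy at B3LYP-D3(BJ)/def2-SVP in the gas phase is 8.4 kcal/mol higher than counted from the separated molecules. Keep basis-set superposition in mind: with a double-zeta basis, partners that sit close use each other's basis functions, so the complex and the saddle point both come out a few kcal/mol too low relative to the separated molecules.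

Next question: what do the other levels say, with the geometries held fixed? Here, level after level on the same structures (the saddle point and the minima on both sides, from B3LYP-D3(BJ)/def2-SVP), the barrier in electronic energy above the separated molecules in the gas phase reads 16.9 kcal/mol at B3LYP-D3(BJ)/def2-SVP, 26.6 kcal/mol at B3LYP/6-31G(d), 16.4 kcal/mol at PBE0-D3(BJ)/def2-TZVP, 22.2 kcal/mol at ωB97X-D/def2-TZVP and 19.6 kcal/mol at ωB97M-V/def2-TZVP. Going through them one at a time, with B3LYP-D3(BJ)/def2-SVP as the reference, B3LYP/6-31G(d)//B3LYP-D3(BJ)/def2-SVP gives a barrier, counted from the separated molecules, that is 9.7 kcal/mol higher, in electronic energy in the gas phase. Next, with B3LYP-D3(BJ)/def2-SVP as the reference, PBE0-D3(BJ)/def2-TZVP//B3LYP-D3(BJ)/def2-SVP moves the barrier, counted from the separated molecules, by no more than 0.5 kcal/mol, in electronic energy in the gas phase: the two values count as about the same. And for the remaining functional, with B3LYP-D3(BJ)/def2-SVP as the reference, ωB97X-D/def2-TZVP//B3LYP-D3(BJ)/def2-SVP gives a barrier, counted from the separated molecules, that is 5.3 kcal/mol higher, in electronic energy in the gas phase.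

Where does the step lead, then? The step shows a -2.5 kcal/mol reaction energy in electronic energy between the minima at the two ends of the path at B3LYP-D3(BJ)/def2-SVP in the gas phase. It also shows a -8.9 kcal/mol reaction energy in electronic energy between the minima at the two ends of the path at ωB97M-V/def2-TZVP//B3LYP-D3(BJ)/def2-SVP in the gas phase.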